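`[H]/N=[C:3](N)/[C:6](C/[CH:7]=[CH:8]\C)=N/[H]`

The ring of reacting atoms at the saddle point has four members, C3, C6, C7 and C8, in this reaction: `[H]/N=[C:3](N)/[C:6](C/[CH:7]=[CH:8]\C)=N/[H]>>[H]/N=[C:3](\N)[CH:8](C)[CH:7]1C/[C:6]1=N/[H]`. Sorted by what happens to the bonds, this step stands with steps that start from one molecule, from a public data set, recomputed at one level, in which likewise two carbon-carbon bonds form, a carbon-carbon bond breaks and a carbon-carbon double bond becomes a single bond. In the steps of one class the same bonds change and the same ones share an atom; the members have at most 10 non-hydrogen atoms. The reactant is an open chain with no ring in it. C3 is an amidine carbon: it carries an imine nitrogen and an amino group, and it is bonded to C6. C6 is an imine carbon, with a nitrogen that bears one hydrogen, and a methylene carbon links it to C7. C7 and C8 are the two ends of a carbon-carbon double bond: C7 has one hydrogen and the methylene carbon as its neighbour, and C8 has one hydrogen and a methyl group. In this step C3-C6 breaks, C3-C8 forms, C6-C7 forms, and C7-C8 drops to a single bond. What is new in the product is a three-membered carbon ring made of C6, C7 and the methylene carbon. C6 is now a ring carbon with its imine nitrogen outside the ring. C7 bears one hydrogen and C8 as its side chain. C8 bears one hydrogen, the methyl group and the amidine carbon C3. The two barriers are taken from the minimum at the reactant end of the path; one level serves throughout, B3LYP-D3(BJ)/def2-SVP in the gas phase, for geometries and harmonic frequencies too; in this class one molecule passes through the saddle point. Vibrations keep half a quantum each even at absolute zero: the zero-point energy; its change on the way to the saddle point goes into the barrier. This step's barrier is 99.6 kcal/mol in electronic energy and 96.9 kcal/mol with zero-point energy: a correction of -2.7 kcal/mol. Counted over 257 of the class's steps, the correction has a median of -2.0 kcal/mol; the middle four fifths reach from -3.1 kcal/mol to -1.3 kcal/mol; the step told here lies inside that range. Taking 2.0 kcal/mol off the electronic barrier of each of these steps gave the one with zero-point energy to within 1.1 kcal/mol in at least four cases in five: the margin to keep. The rule's answer for this step is 97.6 kcal/mol, the calculated barrier 96.9 kcal/mol; they part by 0.7 kcal/mol: inside the margin.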